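`Clc1cccc([N:3]=[N+:6]=[N-:7])c1.N#C[C:9](C#N)=[CH2:2]>>N#C[C:9]1(C#N)[N:7]=[N:6][N:3](c2cccc(Cl)c2)[CH2:2]1`

`CSc1ccc([N:3]=[N+:6]=[N-:7])cc1.N#C[C:9](C#N)=[CH2:2]>>CSc1ccc([N:3]2[N:6]=[N:7][C:9](C#N)(C#N)[CH2:2]2)cc1`

As drawn, from left to right, either reaction is a 1,3-dipolar cycloaddition of an azide to an alkene.

The single change between the two structures is the aryl group on N3: the 3-chlorophenyl member carries a phenyl ring with a chlorine atom meta to the ring carbon bonded to N3, and the 4-(methylthio)phenyl member carries a phenyl ring with a methylthio group para to that carbon. The ring is attached directly to N3, an atom that gains a bond; the chlorine atom and the methylthio group lie further off, on ring carbons that bear no reacting atom. Everything else is common to both members. One molecule in each is an aryl azide, a chain of three nitrogen atoms, N3, N6 and N7, with a formal positive charge on N6 and a formal negative charge on N7. The partner is the same alkene in both: its methylene end is C2, and C9 at the other end bears two cyano groups. Two bonds form: N3-C2 joins the aryl-bearing nitrogen to the methylene carbon, and N7-C9 joins the terminal nitrogen to the carbon with the cyano groups. C2-C9 drops to a single bond, and so does N3-N6. No bond is drawn as breaking: every pair of atoms bonded in the reactants stays bonded in the product. Each product is one molecule with a five-membered ring of N3, N6, N7, C9 and C2. The ring holds a double bond, N7-N6, while N3 keeps its aryl group and C9 its two cyano groups.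

Every barrier below is computed at B3LYP-D3(BJ)/def2-SVP in the gas phase; both members' barriers are counted from the separated molecules; both kinds of energy are asked on one set of geometries, optimised at B3LYP-D3(BJ)/def2-SVP, with the harmonic frequencies from there; at 1.0 kcal/mol or less a gap counts as too close to call; a free energy here means 298.15 K and an ideal gas at 1 atm for every molecule; two freely moving molecules have become one body at the saddle point, which trades translation and rotation for vibration, and the free energy counts this trade where the electronic energy does not. In electronic energy the calculation gives 11.2 kcal/mol for the 3-chlorophenyl member and 9.8 kcal/mol for the 4-(methylthio)phenyl member: the 4-(methylthio)phenyl member has the lower one, by 1.4 kcal/mol. The 3-chlorophenyl member comes to a barrier of 23.8 kcal/mol in free energy, the 4-(methylthio)phenyl member to one of 22.6 kcal/mol: the two lie 1.2 kcal/mol apart, and the 4-(methylthio)phenyl member has the lower barrier. The change from electronic energy to free energy moves the 3-chlorophenyl member's barrier by +12.6 kcal/mol and the 4-(methylthio)phenyl member's by +12.8 kcal/mol; the gap, the 4-(methylthio)phenyl member's barrier less the 3-chlorophenyl member's, goes from -1.4 kcal/mol to -1.2 kcal/mol: a move of 0.2 kcal/mol. With 490 pairs of 505 reactions of this class counted, by size, the median move is 13.8 kcal/mol for a barrier and 0.5 kcal/mol for a gap, and eight gaps of ten move by 1.0 kcal/mol or less; where the gap is called in electronic energy, in 278 pairs, the order holds in free energy in 222, turns in none and is too close to call in 56; this pair is one of those counted. When a further pair of the class is taken up, the gap in electronic energy carries over to free energy as it is, within 1.0 kcal/mol in eight cases of ten; against a gap's 0.5 kcal/mol, a barrier's own median move is 13.8 kcal/mol: twice as much or more; these numbers are on the change of the kind of energy alone, not on how true the harmonic treatment is. For this pair the gap's move is 0.2 kcal/mol: within the 1.0 kcal/mol of eight in ten; the order of the two holds, with the 4-(methylthio)phenyl member the lower in electronic energy as in free energy.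

How often such an estimate holds was counted on some computed cases of the class; for further cases it may hold less often.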